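Take the drawing first: `CC(C)[C@]1(C(=O)N2C[C@@H:4]3C[C@H]2[CH2:5][N:2]3[C:1]([O:3][C@@H:7](C)C(F)(F)F)=[O:6])CC[C@@H](NC2CCOCC2)C1`. You asked what turns in it, and we reach that by walking along it from the far end. Start at the tetrahydropyran ring, whose carbon opposite the ring oxygen carries a secondary amine. That amine nitrogen links to a cyclopentane ring, and across a single ring methylene stands a quaternary carbon holding an isopropyl group and an amide carbonyl. The amide nitrogen belongs to a bridged cage of two nitrogens and five carbons, with a methylene bridge between its bridgehead carbons. The cage's other nitrogen is N2, bonded to C4, a bridgehead, to C5, a methylene, and to C1 outside the cage. C1 carries the carbonyl oxygen O6 and the ester oxygen O3, and O3 leads to C7, which holds a methyl and a trifluoromethyl group. The step is a turn around the bond from carbon to nitrogen in a carbamate. Hold the cage still in your mind and let C1, O3 and O6 swing together on the axis C1-N2, with C5 and C4 on its nitrogen end. The origin of both geometries and energies is OrbMol v2, which is a neural network potential. Which ring carbon faces O6 at each stage? What does N2 do on the way up? How far does the axis bond stretch? What does the top cost?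

At the start C5 stands on the side of O6, and at the end C4 does. The dihedral angle O6-C1-N2-C5 is about 15° at the start, 59° in the transition structure and about -160° at the end. At the transition state the torsion angle O6-C1-N2-C4 comes to -59°; it is about 165° at the start and about -10° at the end. At the saddle point C5 and C4 straddle the carbonyl plane and lean toward O6. Now look at the axis itself and at the nitrogen on it. C1-N2 is 1.35 Å at the start, 1.41 Å at the transition state and 1.35 Å at the end. At the start the total of the bond angles around N2 is 352°, at the saddle point about 330°, at the end 354°. OrbMol v2 imitates ωB97M-V with def2-TZVPD. Turn next to the outer atoms of the carbamate. C1-O6 is 1.21 Å at the start, 1.20 Å at the transition state and 1.21 Å at the end. Just one of the two ways over the top was followed. At the start the tilt about O3-C1, counted from flat, is about 5°, at the saddle point about 5°, at the end about 0°. Barriers start from the first minimum, in gas-phase electronic energy. The way across passes through a saddle point 18.4 kcal/mol above the start. One starting conformer lies behind the barrier. End minus start is 0.4 kcal/mol, too little to call one the lower.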